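Look at the two molecules as they are drawn before you think about any energy. The first is `FC(F)(F)[C:4]#[N+:1][O-:9]`. Its carbon C4 carries a trifluoromethyl group and is triply bonded to N1, which bears the formal positive charge, and N1 is bonded to O9, which bears the formal negative charge. The second is `O=C1CC[CH:7]=[C:2]1Br`, a ring of five carbons with a ketone in it. What sits on its double bond? C2 carries the bromine and stands next to the carbonyl carbon, while C7 carries a hydrogen and stands next to a methylene group.

Now read the product, `O=C1CC[C@H:7]2[O:9][N:1]=[C:4](C(F)(F)F)[C@@:2]12Br`. Two new bonds are drawn. C4-C2 forms, and O9-C7 forms. C4-N1 drops to a double bond, and C2-C7 drops to a single bond. So the trifluoromethyl carbon ends up next to the carbon that holds bromine, and the oxygen ends up on C7. At the saddle point the reacting atoms form a ring of five atoms.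

The structures of the saddle point and of the minima on both sides were optimised at B3LYP-D3(BJ)/def2-SVP, and every other level named below is a single point on those structures. How high is the barrier, and how does that number depend on the level you ask? One convention before any energy: what follows is electronic energy at B3LYP-D3(BJ)/def2-SVP in the gas phase wherever nothing else is named, with each barrier counted from the separated molecules.

Take the shifts in turn, beginning with the levels that keep the same exchange-correlation recipe. For the plain variant with the Pople basis, going from B3LYP-D3(BJ)/def2-SVP to B3LYP/6-31G(d)//B3LYP-D3(BJ)/def2-SVP, in electronic energy in the gas phase, raises the barrier, counted from the separated molecules, by 7.7 kcal/mol. For the triple-zeta basis, going from B3LYP-D3(BJ)/def2-SVP to B3LYP-D3(BJ)/def2-TZVP//B3LYP-D3(BJ)/def2-SVP, in electronic energy in the gas phase, raises the barrier, counted from the separated molecules, by 4.3 kcal/mol. What about the next level, with the basis kept? Here going from B3LYP-D3(BJ)/def2-SVP to PBE0-D3(BJ)/def2-SVP//B3LYP-D3(BJ)/def2-SVP, in electronic energy in the gas phase, moves the barrier, counted from the separated molecules, by 0.6 kcal/mol, which counts as about the same. And for the remaining level, going from B3LYP-D3(BJ)/def2-SVP to ωB97M-V/def2-TZVP//B3LYP-D3(BJ)/def2-SVP, in electronic energy in the gas phase, raises the barrier, counted from the separated molecules, by 4.8 kcal/mol.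

So which barriers stand behind these shifts? In the calculation, keeping the structures of the saddle point and of the minima on both sides as B3LYP-D3(BJ)/def2-SVP gave them, the barrier in electronic energy above the separated molecules in the gas phase is 8.7 kcal/mol at B3LYP-D3(BJ)/def2-SVP, 16.4 kcal/mol at B3LYP/6-31G(d), 13.0 kcal/mol at B3LYP-D3(BJ)/def2-TZVP, 9.3 kcal/mol at PBE0-D3(BJ)/def2-SVP and 13.5 kcal/mol at ωB97M-V/def2-TZVP.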